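The reactant `[CH3:3][CH2:5][N+:8](C)(C)[CH-:1]c1ccco1` has a positively charged nitrogen, N8, that carries two methyl groups and an ethyl group. Its fourth substituent is C1, which bears a formal negative charge and a furan ring. C5 is the ethyl carbon joined to N8, and C3 is the terminal carbon of that ethyl group, the carbon that holds H3. Drawn with labels, the step is `C[N+:8](C)([CH2:5][CH3:3])[CH-:1]c1ccco1>>[CH2:3]=[CH2:5].C[N:8](C)[CH2:1]c1ccco1`. H3-C1 forms, H3-C3 and C5-N8 break, and C3-C5 rises to a double bond. The step drawn here, read from left to right, is an alpha',beta elimination of a free ammonium ylide over five centres, the ylide carbon taking the beta hydrogen, giving an alkene and a tertiary amine.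

The forecaster reasoned that the furan ring would spread the negative charge on C1 and temper its basicity. Taking H3 should then be harder than for a bare carbanion. On the other side, the forecaster argued that the positive nitrogen should activate H3 and weaken C5-N8. Breaking a carbon-nitrogen bond at an ammonium centre was expected to be easy. For the energy of the whole step, the forecaster reasoned that separated formal charges would make the reactant a high-energy species. The forecaster expected neutral products, a new carbon-hydrogen bond and a carbon-carbon pi bond to outweigh the lost ammonium carbon-nitrogen bond and the lost carbon-hydrogen bond. The step should therefore run downhill.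

How high, then, is the saddle point above the reactant? What follows is electronic energy at ωB97M-V/def2-TZVP on geometries from B3LYP-D3(BJ)/def2-SVP in the gas phase wherever nothing else is named, with each barrier counted from the reactant at its lowest located minimum. The calculation arrives at a barrier of 20.8 kcal/mol in electronic energy above the reactant at its lowest located minimum at ωB97M-V/def2-TZVP//B3LYP-D3(BJ)/def2-SVP in the gas phase. For this barrier, the blind forecast of 26.0 kcal/mol for the barrier in electronic energy above the reactant at its lowest located minimum at ωB97M-V/def2-TZVP//B3LYP-D3(BJ)/def2-SVP in the gas phase lies 5.2 kcal/mol over the calculated value.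

What do other methods give on these same structures? Keeping the structures of the saddle point and of the minima on both sides as B3LYP-D3(BJ)/def2-SVP gave them, the barrier in electronic energy above the reactant at its lowest located minimum in the gas phase is 10.0 kcal/mol at B3LYP-D3(BJ)/def2-SVP, 10.4 kcal/mol at B3LYP/6-31G(d), 17.2 kcal/mol at ωB97X-D/def2-SVP and 20.8 kcal/mol at ωB97M-V/def2-TZVP. Two of those values can be set against the method that produced the geometries. In the first comparison, set against B3LYP-D3(BJ)/def2-SVP, B3LYP/6-31G(d)//B3LYP-D3(BJ)/def2-SVP moves the barrier, counted from the reactant at its lowest located minimum, by 0.4 kcal/mol, which counts as about the same, both in electronic energy in the gas phase. In the second comparison, set against B3LYP-D3(BJ)/def2-SVP, ωB97X-D/def2-SVP//B3LYP-D3(BJ)/def2-SVP raises the barrier, counted from the reactant at its lowest located minimum, by 7.2 kcal/mol, both in electronic energy in the gas phase.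

The surrounding medium comes last, with two continuum treatments for each of two solvents. With the first solvent, going from the gas phase to a conductor-like polarizable continuum model of acetonitrile at B3LYP-D3(BJ)/def2-SVP, in electronic energy, raises the barrier, counted from the reactant at its lowest located minimum, by 6.5 kcal/mol, and going from the gas phase to the SMD (solvation model based on density) continuum model of acetonitrile at B3LYP-D3(BJ)/def2-SVP, in electronic energy, raises the barrier, counted from the reactant at its lowest located minimum, by 8.1 kcal/mol. With the second, going from the gas phase to a conductor-like polarizable continuum model of toluene at B3LYP-D3(BJ)/def2-SVP, in electronic energy, raises the barrier, counted from the reactant at its lowest located minimum, by 3.5 kcal/mol, and going from the gas phase to the SMD (solvation model based on density) continuum model of toluene at B3LYP-D3(BJ)/def2-SVP, in electronic energy, raises the barrier, counted from the reactant at its lowest located minimum, by 3.5 kcal/mol.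

What remains is where the step leads. The step ends on a -28.7 kcal/mol reaction energy in electronic energy between the minima at the two ends of the path at B3LYP-D3(BJ)/def2-SVP in the gas phase. The calculation finds a -28.7 kcal/mol reaction energy in electronic energy between the minima at the two ends of the path at ωB97M-V/def2-TZVP//B3LYP-D3(BJ)/def2-SVP in the gas phase. It also reaches a -24.9 kcal/mol reaction energy in electronic energy between the separate, relaxed molecules of the two sides at ωB97M-V/def2-TZVP//B3LYP-D3(BJ)/def2-SVP in the gas phase. The blind forecast of -36.0 kcal/mol for the reaction energy in electronic energy between the separate, relaxed molecules of the two sides at ωB97M-V/def2-TZVP//B3LYP-D3(BJ)/def2-SVP in the gas phase lies 11.1 kcal/mol under the calculated value.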